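`CCc1cc(C)c[n:4]c1.[CH2:7]1[O:2][O:8]1`

Start with the pyridine, because that is where the oxygen ends up. N4 carries no substituent, and both ring carbons next to it bear only hydrogen. The ethyl group and the methyl group each sit one ring carbon away from those neighbours' far side, so a single ring carbon separates each group from N4. The partner is a three-membered ring of a methylene carbon, C7, and two oxygens, O2 and O8.

The reaction as drawn is `CCc1cc(C)c[n:4]c1.[CH2:7]1[O:2][O:8]1>>CCc1cc(C)c[n+:4]([O-:2])c1.[CH2:7]=[O:8]`.

The step drawn here, read from left to right, is an oxidation of a pyridine at nitrogen to its N-oxide by a dioxirane.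

Comparing the two sides, N4-O2 forms, O2-O8 breaks and O2-C7 breaks. O8-C7 rises to a double bond. The product ring has a formal positive charge on N4 and a formal negative charge on O2, and the rest of the ring is drawn as it was.

The saddle point and the minima on both sides were optimised at B3LYP-D3(BJ)/def2-SVP, and every other level here is a single point on those structures. A chemist planning this step has two plain questions. How high is the barrier, and how far does that number differ from level to level? What does the reaction energy come to at each level?

The setting, unless another is named: electronic energy, B3LYP-D3(BJ)/def2-SVP, the gas phase, with a barrier measured from the separated molecules. For the barrier, one set of structures, the saddle point and the minima on both sides as optimised at B3LYP-D3(BJ)/def2-SVP, gives a barrier in electronic energy above the separated molecules in the gas phase of 8.4 kcal/mol at B3LYP-D3(BJ)/def2-SVP, 11.7 kcal/mol at B3LYP/6-31G(d), 8.6 kcal/mol at B3LYP-D3(BJ)/6-31G(d), 8.6 kcal/mol at B3LYP-D3(BJ)/def2-TZVP and 19.1 kcal/mol at ωB97M-V/def2-TZVP.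

Now the reaction energies, with the levels in the same order. The level of the geometry gives a reaction energy of -34.9 kcal/mol at B3LYP-D3(BJ)/def2-SVP in the gas phase, in electronic energy, between the separate, relaxed molecules of the two sides. Next come a reaction energy of -29.8 kcal/mol at B3LYP/6-31G(d)//B3LYP-D3(BJ)/def2-SVP in the gas phase, in electronic energy, between the separate, relaxed molecules of the two sides and a reaction energy of -30.6 kcal/mol at B3LYP-D3(BJ)/6-31G(d)//B3LYP-D3(BJ)/def2-SVP in the gas phase, in electronic energy, between the separate, relaxed molecules of the two sides. The remaining two levels give a reaction energy of -33.7 kcal/mol at B3LYP-D3(BJ)/def2-TZVP//B3LYP-D3(BJ)/def2-SVP in the gas phase, in electronic energy, between the separate, relaxed molecules of the two sides and a reaction energy of -28.3 kcal/mol at ωB97M-V/def2-TZVP//B3LYP-D3(BJ)/def2-SVP in the gas phase, in electronic energy, between the separate, relaxed molecules of the two sides.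

How does each barrier stand against the one from the geometry's own level? To begin with, going from B3LYP-D3(BJ)/def2-SVP to B3LYP/6-31G(d)//B3LYP-D3(BJ)/def2-SVP, in electronic energy in the gas phase, raises the barrier, counted from the separated molecules, by 3.3 kcal/mol. Next, going from B3LYP-D3(BJ)/def2-SVP to B3LYP-D3(BJ)/6-31G(d)//B3LYP-D3(BJ)/def2-SVP, in electronic energy in the gas phase, moves the barrier, counted from the separated molecules, by 0.2 kcal/mol: the two values count as about the same. Then, going from B3LYP-D3(BJ)/def2-SVP to B3LYP-D3(BJ)/def2-TZVP//B3LYP-D3(BJ)/def2-SVP, in electronic energy in the gas phase, moves the barrier, counted from the separated molecules, by 0.2 kcal/mol: the two values count as about the same. Finally, going from B3LYP-D3(BJ)/def2-SVP to ωB97M-V/def2-TZVP//B3LYP-D3(BJ)/def2-SVP, in electronic energy in the gas phase, raises the barrier, counted from the separated molecules, by 10.7 kcal/mol.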